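The bonds to make and break, read off `[CH2:2]=[O+:6][O-:4].O=[N+]([O-])/[CH:7]=[CH:3]/C1CC1>>O=[N+]([O-])[C@@H:7]1[CH2:2][O:6][O:4][C@H:3]1C1CC1`: C2-C7 forms, O4-C3 forms, C2-O6 drops to a single bond and C7-C3 drops to a single bond. The step drawn here, read from left to right, is a 1,3-dipolar cycloaddition of a carbonyl oxide to an alkene. Two molecules stand on the left and one on the right. The carbonyl oxide is a three-atom chain: the methylene carbon C2 is doubly bonded to O6, which carries the formal plus charge, and O6 is bonded to O4, which carries the formal minus charge. The other molecule is an alkene with its double bond between C7 and C3, the nitro group on C7 and a cyclopropyl group on C3, the two groups drawn trans across that double bond. The right side holds a saturated five-membered ring with two neighbouring oxygens in it. The methylene carbon C2 ends up joined to the nitro-bearing carbon C7, and the end oxygen O4 ends up joined to the cyclopropyl-bearing carbon C3. Both formal charges of the carbonyl oxide are absent from the ring. No pair of atoms bonded on the left is parted on the right. C7 and C3 are stereocentres in the product, each drawn with a defined configuration. The two reaction energies told here are taken between the separate, relaxed molecules of the two sides, as the product side's energy less the reactant side's; energies, geometries and harmonic frequencies alike come from B3LYP-D3(BJ)/def2-SVP, gas phase; the class is one in which two molecules become one. This step's reaction energy is -64.7 kcal/mol in electronic energy and -59.6 kcal/mol with zero-point energy: a correction of +5.1 kcal/mol. The correction is a change in zero-point energy, the energy that every vibration keeps even at absolute zero: two molecules end as one, so free motion has turned into further vibrations, and the product side holds more zero-point energy. Across all classes, over 22,029 computed steps in which two molecules become one (none larger than 28 non-hydrogen atoms), the median of the corrections is +4.5 kcal/mol and four in five fall between +3.4 kcal/mol and +5.6 kcal/mol; without a class to go by, the estimate is the electronic reaction energy plus 4.5 kcal/mol, give or take 1.1 kcal/mol. That margin comes from the classes counted, most of them cycloadditions, and holds less often outside them. Set apart as this class, 241 counted steps show a median correction of +5.1 kcal/mol, with +4.5 kcal/mol to +5.5 kcal/mol for four in five; this step's own correction lies inside that range. To estimate the reaction energy with zero-point energy of a further step of this class, add 5.1 kcal/mol to its electronic reaction energy and allow 0.6 kcal/mol (how far that range reaches from its median); what the margin covers is the correction's spread, not the error of a reaction energy. This step by the coarser rule: -60.2 kcal/mol, against -59.6 kcal/mol from the calculation, a gap of 0.6 kcal/mol, inside that rule's margin of 1.1 kcal/mol. With the class's median, -64.7 kcal/mol plus 5.1 kcal/mol, the estimate for this step, -59.6 kcal/mol, meets the computed value to the tenth; of the two the class's rule lands nearer.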